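`C[SiH:4](C)[CH2:5][C:6](c1c(F)c(F)c(F)c(F)c1F)=[O:8]>>C[SiH:4](C)[O:8][C:6](c1c(F)c(F)c(F)c(F)c1F)=[CH2:5]`

`C[SiH:4](C)[CH2:5][CH:6]=[O:8]>>C[SiH:4](C)[O:8][CH:6]=[CH2:5]`

As drawn, from left to right, either reaction is a 1,3-shift of a silyl group from carbon to oxygen.

The single change between the two structures is the group on C6: a pentafluorophenyl ring in the pentafluorophenyl member and a hydrogen atom in the hydrogen member. The rest of the two drawings is identical. Each reactant carries a dimethylsilyl group, in which Si4 bears two methyl groups and one hydrogen. Si4 is attached to the methylene carbon C5, and C5 is attached to the carbonyl carbon C6, which is double-bonded to O8. The pentafluorophenyl member starts from a ketone, the hydrogen member from an aldehyde. The reacting atoms thus form the chain Si4, C5, C6, O8, with silicon at one end and oxygen at the other.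

In both reactions, Si4-O8 forms and Si4-C5 breaks. In the same step, C5-C6 rises to a double bond and C6-O8 drops to a single bond. The varied group stands on C6, the middle carbon of the shift. C6 is an end of neither the forming bond nor the breaking bond, and it is directly bonded to C5 and O8, the two atoms that exchange silicon. In the pentafluorophenyl member, one ring carbon is bonded to C6 and each of the other five ring carbons bears a fluorine atom.

The products are silyl enol ethers. In each, O8 links Si4 to C6, and C6 is double-bonded to the terminal methylene carbon C5 and retains its group.

For either member a barrier is the height above the reactant at its lowest located minimum; each structure is the one optimised in the gas phase, with the solvent model added by a single-point calculation; the numbers compared are electronic energies at B3LYP-D3(BJ)/def2-SVP; two barriers that lie 1.0 kcal/mol or less apart count as too close to call.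

In the gas phase, the pentafluorophenyl member has a barrier of 36.3 kcal/mol and the hydrogen member one of 35.0 kcal/mol, a gap of 1.3 kcal/mol with the hydrogen member as the lower.

The barriers in a conductor-like polarizable continuum model of acetonitrile are 37.4 kcal/mol for the pentafluorophenyl member and 36.0 kcal/mol for the hydrogen member: the hydrogen member has the lower barrier, by 1.4 kcal/mol.

The change from the gas phase to the conductor-like model of acetonitrile moves the pentafluorophenyl member's barrier by +1.1 kcal/mol and the hydrogen member's by +1.0 kcal/mol; the gap, the hydrogen member's barrier less the pentafluorophenyl member's, goes from -1.3 kcal/mol to -1.4 kcal/mol: a move of 0.1 kcal/mol.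

With 196 pairs of 185 reactions of this class counted, a barrier's move has a median size of 0.8 kcal/mol, a gap's move one of 0.5 kcal/mol, and eight of ten gaps move by no more than 0.9 kcal/mol; among the 127 pairs with a called gap in the gas phase the order is the same in the conductor-like model of acetonitrile for 114, the other way round for none and too close to call for 13; the count takes in this pair too.

As for a further pair of this class, what the gap is in the gas phase serves as the estimate in the conductor-like model of acetonitrile, and eight of ten stay within 0.9 kcal/mol of that; a single barrier moves further, though by less than twice as much: 0.8 kcal/mol in the median against 0.5 kcal/mol; these numbers are on the change of medium alone, not on how true the continuum model is.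

For this pair the gap's move is 0.1 kcal/mol: within the 0.9 kcal/mol that covers eight cases of ten; and the order stands: the lower barrier is the hydrogen member's in the gas phase and in the conductor-like model of acetonitrile.

How often such an estimate holds was counted on some computed cases of the class; for further cases it may hold less often.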